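Notes to self on the shift of the iminomethyl group, `[H]/N=[CH:9]\[CH:6](O)[C:5](O)=[O:2]>>[H]/N=[CH:9]\[O:2]/[C:5](O)=[CH:6]/O`. Start with what sits where in `[H]/N=[CH:9]\[CH:6](O)[C:5](O)=[O:2]`. C9 is the imine carbon, double-bonded to nitrogen and carrying one hydrogen. It hangs on C6, which also carries a hydroxyl group and a hydrogen. C6 is joined to C5, the acid carbon, and C5 holds its own hydroxyl group plus the carbonyl oxygen O2. In `[H]/N=[CH:9]\[O:2]/[C:5](O)=[CH:6]/O` the imine carbon is attached to O2, and C6 and C5 share a double bond with a hydroxyl group on each carbon.

Bookkeeping from the drawings: C9-O2 forms. C6-C9 breaks. C6-C5 rises to a double bond. C5-O2 drops to a single bond. The reacting atoms C9, C6, C5 and O2 make a ring of four atoms at the transition state.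

What one would expect from the structures alone, as a forecaster put it. The forecaster pictured C9 partly bonded to both C6 and O2 in a tight four-membered arrangement. It reasoned that the migrating carbon could not keep good overlap with both ends at once, so the climb should be costly. The forecaster thought the imine and the two hydroxyl groups would offer only some help. The forecaster judged the product to be the poorer structure, so the transition state should come late. It reasoned that the cleavage of the old bond would run ahead of the making of the new one. The forecaster held that one transition state would cover both changes, so the path should have no intermediate.

Conventions before any number: the level is B3LYP-D3(BJ)/def2-SVP in the gas phase and the energies are given in electronic energy, unless something else is named; a barrier is counted from the minimum at the reactant end of the path. Also, by bond order is meant the Wiberg bond order in the IAO basis.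

Now walk the path from the reactant end. The thing to watch is C9 and its two partners, C6 on one side and O2 on the other. The calculation gives a point on the way up: 26% into the stretch of the path in which the bonds change, the electronic energy at B3LYP-D3(BJ)/def2-SVP in the gas phase stands at 43.0 kcal/mol above the minimum at the reactant end of the path; C9-O2 is 2.23 Å long (bond order 0.08), C6-C9 is 1.93 Å long (0.71).

How high is the top? The calculation gives a 67.8 kcal/mol barrier in electronic energy above the minimum at the reactant end of the path at B3LYP-D3(BJ)/def2-SVP in the gas phase. On the same geometries the calculation also gives a 72.1 kcal/mol barrier in electronic energy above the minimum at the reactant end of the path at ωB97M-V/def2-TZVP//B3LYP-D3(BJ)/def2-SVP in the gas phase. On the height: the blind forecast of 58.0 kcal/mol for the barrier in electronic energy above the minimum at the reactant end of the path at B3LYP-D3(BJ)/def2-SVP in the gas phase came out 9.8 kcal/mol too low.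

Where along the bond changes does that top sit? In the calculation the transition state comes at 59% of the stretch of the path in which the bonds change. On the position: the blind forecast that the transition state would be late does not hold: judged by how far the bond changes have come, the transition state is central.

Next look past the top, again at the two distances from C9. The calculation gives this point on the product side: 74% into the stretch of the path in which the bonds change, the electronic energy at B3LYP-D3(BJ)/def2-SVP in the gas phase stands at 57.7 kcal/mol above the minimum at the reactant end of the path; C9-O2 is 1.65 Å long (bond order 0.71), C6-C9 is 2.30 Å long (0.12).

Do the two bonds at C9 go one by one? The calculation says that C6-C9 is half changed at 49% of the stretch of the path in which the bonds change, and that C9-O2 is half changed at 63% of that stretch. On the sequence: the blind forecast that C6-C9 would change before C9-O2 along the path has the numbers leaning its way: they put C6-C9 ahead, though not by enough on every measure for a firm call.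

Last question, whether anything interrupts the path between the two ends. On the shape: the forecast that the path would run in one stage holds: the path has a single stage.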